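Start with what sits on the reacting atoms, and read it off the step as drawn: `[CH:2]#[N+:7][S-:8].C[N:6]=[CH2:5]>>C[N:6]1[CH:2]=[N:7][S:8][CH2:5]1`. As drawn, from left to right, this step is a 1,3-dipolar cycloaddition of a nitrile sulfide to an imine. What do you see on the left? The nitrile sulfide `[CH:2]#[N+:7][S-:8]` is a chain of three heavy atoms: C2 carries one hydrogen, N7 carries the formal plus charge, and S8 carries the formal minus charge. Its partner, the imine `[CH2:5]=[N:6]C`, has a methyl group on N6 and two hydrogens on C5, the methylene end. And on the right? The product `C[N:6]1[CH:2]=[N:7][S:8][CH2:5]1` is one neutral molecule, a ring of five atoms. Which bonds are new? C2-N6 forms, joining the carbon of the nitrile sulfide to the nitrogen of the imine, and S8-C5 forms, joining the sulfur to the methylene end. Which drawn bonds lose order? N6-C5 drops to a single bond, and you see C2-N7 triple on the left and double on the right.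

Each reaction energy is the difference between the separate, relaxed molecules of the two sides: what the product side has, less what the reactant side has; geometries, harmonic frequencies and energies are all computed at B3LYP-D3(BJ)/def2-SVP in the gas phase; in this class two molecules become one. In electronic energy the reaction energy is -46.5 kcal/mol, with zero-point energy -41.5 kcal/mol: this step's correction comes to +5.0 kcal/mol. The correction is a change in zero-point energy, the energy that every vibration keeps even at absolute zero: where two molecules join, part of their translation and rotation turns into new vibrations, which add to the product side's zero-point energy. Over 22,029 computed steps of every class in which two molecules become one (up to 28 non-hydrogen atoms), the corrections centre on a median of +4.5 kcal/mol, with four in five between +3.4 kcal/mol and +5.6 kcal/mol; a step of an unknown class can go by this: add 4.5 kcal/mol to its electronic reaction energy, give or take 1.1 kcal/mol. That margin comes from the classes counted, most of them cycloadditions, and holds less often outside them. The 69 steps counted for this class have their median correction at +3.9 kcal/mol, and four in five of the corrections lie between +3.4 kcal/mol and +4.7 kcal/mol; this step lies over that range. On a further step of the class the estimate of the reaction energy with zero-point energy is its electronic reaction energy plus 3.9 kcal/mol, give or take 0.8 kcal/mol, as far as that range reaches from the median; what the margin covers is the correction's spread, not the error of a reaction energy. On this step the coarser rule gives -42.0 kcal/mol against -41.5 kcal/mol computed: 0.5 kcal/mol apart, inside the coarser rule's margin of 1.1 kcal/mol. The class's rule yields -46.5 kcal/mol plus 3.9 kcal/mol, that is -42.6 kcal/mol, and leaves 1.1 kcal/mol to the computed -41.5 kcal/mol: outside the class's margin of 0.8 kcal/mol; the nearer estimate is the coarser one.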